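On seeing `O[C:8](O)([CH:1]=[CH2:9])[NH2:6]` and `O[C:8](O)=[CH:1][CH2:9][NH2:6]`, the forecaster thought of an amino group that wanders along a chain of three carbons. As drawn, N6 sits on C8, the carbon that also bears the two hydroxyl groups and the vinyl group. In the product N6 sits on C9, the former methylene end. C8-N6 breaks and N6-C9 forms. C1-C9 drops to a single bond, and C8-C1 rises to a double bond. The reacting atoms C8, C1, C9 and N6 close a ring of four atoms at the transition state.

How hard should such a shift be? The forecaster reasoned that the nitrogen must bridge both ends of the three-carbon unit at once, and that its orbitals could not overlap well with both ends. That should make the climb costly. The forecaster pictured the crossing point as an amino fragment with some negative charge paired with a positively charged carbon chain. It reasoned that the two hydroxyl groups on C8 would steady positive charge there, so that the nitrogen could let go of C8 with some ease. The barrier was therefore expected to be eased by these groups yet still to be a costly one.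

Where along the path should the transition state lie? The forecaster judged that the product would hold no strong advantage over the reactant, so the crossing point should sit midway. Both partial bonds to nitrogen were expected to be stretched to a like degree. The breaking bond should be the slightly shorter of the two, the forecaster argued, because the new bond to the less prepared C9 would lag.

What does the geometry look like? The starting structure has C8-N6 measuring 1.43 Å at the reactant end of the path, and the finished bond appears as N6-C9 measuring 1.47 Å at the product end of the path. Between them lies a saddle point with a single imaginary frequency of 583i cm-1. The optimised saddle point has N6-C9 measuring 2.24 Å at the transition state. For this forming bond, the forecast of 2.10 Å for N6-C9 came out 0.14 Å too short, which counts as a hit.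

And the bond that is given up? The same structure shows C8-N6 measuring 2.25 Å. The forecast of 2.05 Å for C8-N6 came out 0.20 Å too short.

How high is the climb? A word on conventions comes here: energies are given in electronic energy at ωB97M-V/def2-TZVP//B3LYP-D3(BJ)/def2-SVP in the gas phase, unless something else is named, and a barrier is counted from the minimum at the reactant end of the path. The calculation finds a 73.3 kcal/mol barrier in electronic energy above the minimum at the reactant end of the path at ωB97M-V/def2-TZVP//B3LYP-D3(BJ)/def2-SVP in the gas phase. On the height of the climb: the blind forecast of 47.0 kcal/mol for the barrier in electronic energy above the minimum at the reactant end of the path at ωB97M-V/def2-TZVP//B3LYP-D3(BJ)/def2-SVP in the gas phase came out 26.3 kcal/mol too low. The two ends of the path are separated by a 3.6 kcal/mol reaction energy in electronic energy between the minima at the two ends of the path at ωB97M-V/def2-TZVP//B3LYP-D3(BJ)/def2-SVP in the gas phase.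

How far have the bonds come at the top? On the meaning of the terms, the bond orders are of Wiberg's kind, in the IAO basis and the charges are IAO charges, at B3LYP-D3(BJ)/def2-SVP. The nitrogen is tied to its new partner by an N6-C9 bond order of 0.45 at the transition state and to its old one by a C8-N6 bond order of 0.36. Counted as progress, N6-C9 stands at 44% of its change in bond order, while C8-N6 stands at 66% of its change in bond order. For the pair, the two forming and breaking bonds have made 55% of their change in bond order on average. As to where the saddle point lies along the path, the blind forecast that the transition state would be central holds: the transition state is central.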